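`CC/[CH:1]=[N+:5](/C)[O-:4].C/[CH:9]=[CH:3]/OC(F)(F)F`

An ethyl group sits on C1 of the first molecule, `CC/[CH:1]=[N+:5](/C)[O-:4]`, and the neighbouring N5 carries a methyl group as well as O4. N5 bears the positive formal charge and O4 the negative one. The second molecule, `C/[CH:9]=[CH:3]/OC(F)(F)F`, has a methyl group on C9, and on C3 stands an oxygen that carries a trifluoromethyl group.

What do these two molecules become? The product as drawn is `CC[C@H:1]1[N:5](C)[O:4][C@H:3](OC(F)(F)F)[C@H:9]1C`. C1-C9 forms and O4-C3 forms. C1-N5 drops to a single bond, and C9-C3 drops to a single bond. The product ring holds C1, N5, O4, C3 and C9, and every substituent stays on its atom.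

The step drawn here, read from left to right, is a 1,3-dipolar cycloaddition of a nitrone to an alkene.

Where do the energies of this step come from? The saddle point and the minima on both sides were optimised at B3LYP-D3(BJ)/def2-SVP in the gas phase. At that saddle point the reacting atoms form a ring of five atoms, and the shape is exo. Each other level here is a single point on those same structures. Two questions stand open: how high is the barrier at the geometry's own level, and how far does the number differ at the others?

The first question needs a convention. Unless something else is named, barriers are counted from the separated molecules and given in electronic energy, in the gas phase, at B3LYP-D3(BJ)/def2-SVP. The calculation gives the step a 10.8 kcal/mol barrier in electronic energy above the separated molecules at B3LYP-D3(BJ)/def2-SVP in the gas phase. Between the two sides lies a reaction energy of -35.3 kcal/mol in electronic energy between the separate, relaxed molecules of the two sides at B3LYP-D3(BJ)/def2-SVP in the gas phase.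

What happens when only the basis set is exchanged, with B3LYP-D3(BJ)/6-31G(d)? This single point gives the step a 10.6 kcal/mol barrier in electronic energy above the separated molecules at B3LYP-D3(BJ)/6-31G(d)//B3LYP-D3(BJ)/def2-SVP in the gas phase. For the overall change there is a reaction energy of -37.0 kcal/mol in electronic energy between the separate, relaxed molecules of the two sides at B3LYP-D3(BJ)/6-31G(d)//B3LYP-D3(BJ)/def2-SVP in the gas phase. In electronic energy in the gas phase, the change from B3LYP-D3(BJ)/def2-SVP to B3LYP-D3(BJ)/6-31G(d)//B3LYP-D3(BJ)/def2-SVP moves the barrier, counted from the separated molecules, by 0.2 kcal/mol: the two values count as about the same.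

And when the basis set stays and another functional comes in, with ωB97X-D/def2-SVP? Here the step has a 13.2 kcal/mol barrier in electronic energy above the separated molecules at ωB97X-D/def2-SVP//B3LYP-D3(BJ)/def2-SVP in the gas phase. Its overall change comes to a reaction energy of -42.2 kcal/mol in electronic energy between the separate, relaxed molecules of the two sides at ωB97X-D/def2-SVP//B3LYP-D3(BJ)/def2-SVP in the gas phase. In electronic energy in the gas phase, the change from B3LYP-D3(BJ)/def2-SVP to ωB97X-D/def2-SVP//B3LYP-D3(BJ)/def2-SVP raises the barrier, counted from the separated molecules, by 2.4 kcal/mol.

The two remaining levels differ from the geometry's own in both functional and basis set. What does M06-2X/6-311+G(d,p) give on these structures? The step now has a 15.2 kcal/mol barrier in electronic energy above the separated molecules at M06-2X/6-311+G(d,p)//B3LYP-D3(BJ)/def2-SVP in the gas phase. The two sides stand at a reaction energy of -40.1 kcal/mol in electronic energy between the separate, relaxed molecules of the two sides at M06-2X/6-311+G(d,p)//B3LYP-D3(BJ)/def2-SVP in the gas phase. In electronic energy in the gas phase, the change from B3LYP-D3(BJ)/def2-SVP to M06-2X/6-311+G(d,p)//B3LYP-D3(BJ)/def2-SVP raises the barrier, counted from the separated molecules, by 4.4 kcal/mol.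

That leaves PBE0-D3(BJ)/def2-TZVP. This single point assigns the step a 16.7 kcal/mol barrier in electronic energy above the separated molecules at PBE0-D3(BJ)/def2-TZVP//B3LYP-D3(BJ)/def2-SVP in the gas phase. For the overall change it has a reaction energy of -35.9 kcal/mol in electronic energy between the separate, relaxed molecules of the two sides at PBE0-D3(BJ)/def2-TZVP//B3LYP-D3(BJ)/def2-SVP in the gas phase. In electronic energy in the gas phase, the change from B3LYP-D3(BJ)/def2-SVP to PBE0-D3(BJ)/def2-TZVP//B3LYP-D3(BJ)/def2-SVP raises the barrier, counted from the separated molecules, by 5.9 kcal/mol. Endo and exo go by the alkene's methyl group here, and not by its ether group.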